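`C=C/[CH:2]=[CH:6]\[CH:1]=[CH:4]/[CH2:5]c1ccc(F)cc1>>C=C[CH2:2]/[CH:6]=[CH:1]\[CH:4]=[CH:5]\c1ccc(F)cc1`

`C=C/[CH:2]=[CH:6]\[CH:1]=[CH:4]/[CH2:5]COC>>C=C[CH2:2]/[CH:6]=[CH:1]\[CH:4]=[CH:5]\COC`

One class holds both reactions shown: taken from left to right as drawn, either one is a [1,5]-sigmatropic hydrogen shift.

Same in both members: an open chain running C2, C6, C1, C4, C5, with a vinyl group on C2 and H5 on C5. Left-hand side of each: a triene, its double bonds being the vinyl one, C2-C6 and C1-C4; C5 is the saturated carbon, holding H5, a second hydrogen and the group. Right-hand side of each: again a triene, but here C2 is the saturated carbon, holding the former H5, a second hydrogen and the vinyl group, and C5 holds one hydrogen and the group.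

Bond changes, told once for both members: H5-C2 is the new bond, and H5-C5 is lost. C5-C4 rises to a double bond, and so does C1-C6. C4-C1 drops to a single bond, and so does C6-C2.

The one change from member to member is the group on C5. In the 4-fluorophenyl member it is a benzene ring joined through one ring carbon, with fluorine on the ring carbon opposite. In the methoxymethyl member it is a methylene joined to an oxygen that carries a methyl. On both sides of both reactions the group sits directly on C5, itself an atom whose bonds change; the fluorine and the oxygen stand further off.

Which member has the lower, that is the more negative, reaction energy is said only for differences above 1.0 kcal/mol; one definition serves both members: right-hand side less left-hand side, taken between the reactant and the product, each at its lowest located minimum; the same structures, those optimised in the gas phase, are used in both media; neither the kind of energy nor the level changes: each number is an electronic reaction energy at B3LYP-D3(BJ)/def2-SVP.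

The reaction energies in the gas phase are 0.8 kcal/mol (the 4-fluorophenyl member) and 5.0 kcal/mol (the methoxymethyl member); the difference comes to 4.2 kcal/mol, and the lower value belongs to the 4-fluorophenyl member.

For the reaction energy in a conductor-like polarizable continuum model of acetonitrile the calculation returns 0.8 kcal/mol for the 4-fluorophenyl member and 5.3 kcal/mol for the methoxymethyl member; the 4-fluorophenyl member's reaction energy is the lower of the two, by 4.5 kcal/mol.

The methoxymethyl member's reaction energy less the 4-fluorophenyl member's equals the energy of an exchange on paper, in which the methoxymethyl member's reaction runs forwards and the 4-fluorophenyl member's backwards.

The step from the gas phase to the conductor-like model of acetonitrile changes the reaction energy of the 4-fluorophenyl member by 0.0 kcal/mol and that of the methoxymethyl member by +0.3 kcal/mol; the difference between the two changes by 0.3 kcal/mol, from +4.2 kcal/mol to +4.5 kcal/mol.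

For 146 pairs from 105 reactions of the class, by size, reaction energies shift by 0.4 kcal/mol in the median and differences change by 0.3 kcal/mol; eight in ten differences change by no more than 0.7 kcal/mol; of 81 pairs with a lower member in the gas phase, that member is still the lower in the conductor-like model of acetonitrile in 62, the other one in none, and the call is too close in 19; this pair is part of that count.

If a further pair from the class is to be judged, take the difference as it stands in the gas phase and use that value in the conductor-like model of acetonitrile: eight pairs out of ten stay within 0.7 kcal/mol; in 62 of the 81 ranked pairs the lower member stays the same; for a single reaction energy the median shift is 0.4 kcal/mol, above the difference's 0.3 kcal/mol yet under two times that; the accuracy of the continuum model is not what these counts test.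

For this pair the rule is off by 0.3 kcal/mol, a miss within the 0.7 kcal/mol that covers eight pairs in ten; the ranking is the same both times: the 4-fluorophenyl member lies lower in the gas phase and in the conductor-like model of acetonitrile.

How often such an estimate holds was counted on some computed cases of the class; for further cases it may hold less often.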